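In `N/[C:3](O)=[CH:8]\C[CH:4]=[O:9]>>N[C:3]1(O)[O:9][CH:4]2C[CH:8]21`, C4-C8 and C3-O9 have to be made while C3-C8 and C4-O9 drop to single bonds: what does that step involve, and what barrier does it have?

A carbon-carbon bond forms, a carbon-oxygen bond forms, a carbon-carbon double bond becomes a single bond and a carbon-oxygen double bond becomes a single bond: this pattern the step shares with the other members of its class, steps that start from one molecule, all from a public data set, all recomputed alike. In the steps of one class the same bonds change and the same ones share an atom; the members have at most 9 non-hydrogen atoms.

Let us take the structures in turn. The reactant is an open chain of four carbons. C3 carries an amino group and a hydroxyl group and is double-bonded to C8, which carries one hydrogen. A methylene carbon links C8 to C4, the carbon of an aldehyde group, which has one hydrogen and its double bond to O9. As drawn, the amino group and the methylene carbon stand on the same side of the C3-C8 double bond. The new C4-C8 bond spans the methylene carbon, and the new C3-O9 bond joins the two ends of the chain. At the saddle point the reacting atoms C3, C8, C4 and O9 form a ring of four atoms. The product has two new rings sharing the C4-C8 bond: a three-membered ring of carbons, closed through the methylene carbon, and a four-membered ring with O9 as its one oxygen. C3 now bears the amino group, the hydroxyl group, O9 and C8, and no hydrogen.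

Counted from the minimum at the reactant end of the path: electronic energies, gas phase, geometries from B3LYP-D3(BJ)/def2-SVP throughout. -3.0 kcal/mol: by so much this step's barrier moves from B3LYP-D3(BJ)/def2-SVP, 55.1 kcal/mol, to ωB97M-V/def2-TZVP, 52.1 kcal/mol. Among the 118 steps of its class computed alike the median move is -2.7 kcal/mol; between -4.7 kcal/mol and -1.2 kcal/mol lie eight of ten: this step lies inside that span. For a next step of this class computed alike, add the class's median to its barrier at B3LYP-D3(BJ)/def2-SVP and allow 2.0 kcal/mol either way for the barrier at ωB97M-V/def2-TZVP: it held in eight of ten or more of these steps. This step's own barriers, 55.1 kcal/mol at B3LYP-D3(BJ)/def2-SVP and 52.1 kcal/mol at ωB97M-V/def2-TZVP, differ by 3.0 kcal/mol; adding the median gives 52.4 kcal/mol and leaves 0.3 kcal/mol: within the allowance. This step is itself among the 118 steps counted.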